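The reactant is an open chain in which a terminal imine is joined through a carbon-carbon single bond to a second imine, whose nitrogen bears a carbon carrying a methyl group and an acetyl group: `[H]/[N:10]=[CH:6]/[CH:8]=[N:9]\[CH:7](C)[C:11](=O)[CH3:4]>>C/[CH:7]=[N:9]\[CH:8]=[CH:6]/[NH2:10].O=[C:11]=[CH2:4]`. As drawn, the chain splits into an amino-substituted azadiene and ketene. N10-H4 forms, while C4-H4 and C7-C11 break. In the calculation, at the product end of the path the product molecules lie side by side in one complex.

In the order reactant end of the path, transition state, product end, the bonds that change have these Wiberg orders (IAO basis, at B3LYP-D3(BJ)/def2-SVP): N10-H4 0.00, 0.72, 0.90; C4-H4 0.94, 0.15, 0.01; C7-C11 0.93, 0.54, 0.00; C4-C11 1.00, 1.47, 1.75; C7-N9 1.00, 1.29, 1.85; C8-N9 1.90, 1.53, 1.11; C8-C6 1.03, 1.29, 1.71; C6-N10 1.93, 1.49, 1.16. C4-H4 is a carbon-hydrogen bond of the acetyl methyl group, and C7-C11 joins the carbonyl carbon to the carbon next to the inner imine nitrogen; among the bonds that form or break the one furthest along at the transition state is C4-H4, which breaks, at 85% of its change in bond order; the one least far along is C7-C11, which breaks, at 42%. Over the bonds that form or break (N10-H4, C4-H4 and C7-C11), and not over those that only change their order, the synchronicity at the transition state comes to 0.81; at 1 all of them would have gone through the same share of their change in bond order.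

Again reactant end, transition state, product end of the path: the named atoms' IAO charges, at B3LYP-D3(BJ)/def2-SVP, in e: H4 0.15, 0.27, 0.25; C4 -0.44, -0.56, -0.53; C11 0.40, 0.35, 0.43; C7 -0.05, -0.06, 0.03; N9 -0.24, -0.19, -0.27; C8 0.00, -0.10, -0.14; C6 0.01, 0.03, -0.06; N10 -0.39, -0.35, -0.48. C4 is the methyl carbon of the acetyl group and becomes the methylene end of ketene; among the named atoms C4 has become more negative by 0.12 e on the way to the transition state, more than any other. H4 is the hydrogen that C4 hands to the terminal imine nitrogen N10 across a ring of eight reacting atoms; among the named atoms H4 has become more positive by 0.12 e on the way to the transition state, more than any other. Reactant end of the path, transition state, product end: in that order, the sum of the Wiberg orders of the changing bonds that end at one atom: C4 (C4-H4 and C4-C11): 1.94, 1.62, 1.76, the transition state's the lowest of the three; H4 (N10-H4 and C4-H4): 0.94, 0.87, 0.91, all three within 0.10 of each other.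

For the step that releases ketene from the acetyl group of the chain, the computed path has a barrier of 53.6 kcal/mol in electronic energy above the minimum at the reactant end of the path at ωB97M-V/def2-TZVP//B3LYP-D3(BJ)/def2-SVP in the gas phase.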